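I start at the reactant end, with every bond still as drawn. One partner is the imine `[H]/[N:7]=[C:3](/C)C#C`. The other is formic acid, `O=[CH:1][OH:4]`. I read the imine. N7 is doubly bonded to C3 and carries one hydrogen. C3 also holds a methyl group and an ethynyl group. Now the acid. C1 carries H1 directly. O4 is the hydroxyl oxygen and carries H4. The other oxygen on C1 is the carbonyl oxygen, and it keeps its double bond throughout.

Now the products: `C#C[CH:3](C)[NH2:7]` and `O=[C:1]=[O:4]`. I compare the two sides bond by bond. C3-H1 forms. N7-H4 forms. C1-H1 breaks. O4-H4 breaks. C1-O4 rises to a double bond, which leaves carbon dioxide. C3-N7 drops to a single bond, which leaves the amine. So both hydrogens of the acid go across to the imine, one to carbon, one to nitrogen. I trace the reacting atoms round: C1, H1, C3, N7, H4, O4, back to C1. At the transition state the reacting atoms form a ring of six atoms.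

My questions are these. Do the two hydrogens cross at once or one after the other? Where on the path does the transition state lie? How high is the barrier?

I need two conventions in place. One concerns how a bond is scored: bond orders are Wiberg bond orders in the IAO basis. The other concerns the energies: energies are given in electronic energy at B3LYP-D3(BJ)/def2-SVP in the gas phase, unless something else is named, and a barrier is counted from the complex of the two partners.

Now I walk along the path. I want a point in the opening part of the stretch, and I look at H4 between O4 and N7, then at H1 between C1 and C3. In the computed path, 24% into the stretch of the path in which the bonds change, the electronic energy at B3LYP-D3(BJ)/def2-SVP in the gas phase stands at 25.7 kcal/mol above the complex of the two partners; C3-H1 is 1.91 Å long (bond order 0.10), N7-H4 is 1.17 Å long (0.57), C1-H1 is 1.16 Å long (0.78), O4-H4 is 1.37 Å long (0.32).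

I have both hydrogens side by side there. The question of sequence comes next, and I take the two new bonds on the imine. The calculation finds that along the path N7-H4 changes before C3-H1. I ask the same of the two bonds that the acid gives up. Here along the path O4-H4 changes before C1-H1.

Next question: where is the top? On this path the transition state lies at 38% of the stretch of the path in which the bonds change. I look at the same four bonds at that place. There, 38% into the stretch of the path in which the bonds change, the electronic energy at B3LYP-D3(BJ)/def2-SVP in the gas phase stands at 26.9 kcal/mol above the complex of the two partners; C3-H1 is 1.80 Å long (bond order 0.18), N7-H4 is 1.08 Å long (0.71), C1-H1 is 1.21 Å long (0.69), O4-H4 is 1.56 Å long (0.18).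

Now the height. The top of the path corresponds to a barrier of 26.9 kcal/mol in electronic energy above the complex of the two partners at B3LYP-D3(BJ)/def2-SVP in the gas phase. A second energy on the same geometry yields a barrier of 33.2 kcal/mol in electronic energy above the complex of the two partners at ωB97M-V/def2-TZVP//B3LYP-D3(BJ)/def2-SVP in the gas phase.

One thing remains. I go to the product end and check what is left of the acid's two bonds to hydrogen, and what the amine's two new bonds have become. At the end, 100% into the stretch of the path in which the bonds change, the electronic energy at B3LYP-D3(BJ)/def2-SVP in the gas phase stands at 0.1 kcal/mol below the complex of the two partners; C3-H1 is 1.12 Å long (bond order 0.85), N7-H4 is 1.01 Å long (0.89), C1-H1 is 1.91 Å long (0.05), O4-H4 is 1.90 Å long (0.03).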